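`COC(=O)[C:4](C#N)=[N+:9]=[N-:2].C[Se][CH:6]=[CH2:7]`

I start with the ring of reacting atoms at the saddle point: five of them, C4, N9, N2, C6 and C7. I read them off the labelled reaction, `COC(=O)[C:4](C#N)=[N+:9]=[N-:2].C[Se][CH:6]=[CH2:7]>>COC(=O)[C@@:4]1(C#N)[N:9]=[N:2][C@H:6]([Se]C)[CH2:7]1`.

One molecule is `COC(=O)[C:4](C#N)=[N+:9]=[N-:2]`. C4 carries the ester group and the cyano group, and it is joined to N9, which is joined to the terminal N2. The other molecule is `C[Se][CH:6]=[CH2:7]`. C6 carries the methylseleno group. C7 is the methylene end.

Now the bonds. C4-C7 forms. N2-C6 forms. That closes the chain of C4, N9 and N2 onto the two alkene carbons. C4-N9 drops to a single bond. C7-C6 drops to a single bond. I end at `COC(=O)[C@]1(C#N)C[C@@H]([Se]C)N=N1`, with the seleno group on the carbon next to nitrogen. At this saddle point the ester carbonyl group is s-trans to the reacting C4-N9 double bond. I take that as given and move on.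

The geometries come next. The saddle point and the minima on both sides were optimised at B3LYP-D3(BJ)/def2-SVP. The other levels are single points on those structures.

What is open? How high is the barrier at the geometry's own level? What does each of the other levels make of it? What does each say about the reaction energy?

I fix the convention before any energy: barriers are counted from the separated molecules; unless something else is named they are given in electronic energy, in the gas phase, at B3LYP-D3(BJ)/def2-SVP.

Barriers now. In the calculation, with the saddle point and the minima on both sides kept as optimised at B3LYP-D3(BJ)/def2-SVP, the barrier in electronic energy above the separated molecules in the gas phase comes to 16.7 kcal/mol at B3LYP-D3(BJ)/def2-SVP, 23.4 kcal/mol at B3LYP/6-31G(d) and 21.3 kcal/mol at ωB97X-D/def2-SVP.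

Reaction energies, same order of levels. For the geometry's own level I note a reaction energy of -24.8 kcal/mol in electronic energy between the separate, relaxed molecules of the two sides at B3LYP-D3(BJ)/def2-SVP in the gas phase. Next I write down a reaction energy of -20.9 kcal/mol in electronic energy between the separate, relaxed molecules of the two sides at B3LYP/6-31G(d)//B3LYP-D3(BJ)/def2-SVP in the gas phase. The third entry is a reaction energy of -30.4 kcal/mol in electronic energy between the separate, relaxed molecules of the two sides at ωB97X-D/def2-SVP//B3LYP-D3(BJ)/def2-SVP in the gas phase.

Now the shifts in the barrier, one level at a time. Set against B3LYP-D3(BJ)/def2-SVP, B3LYP/6-31G(d)//B3LYP-D3(BJ)/def2-SVP raises the barrier, counted from the separated molecules, by 6.8 kcal/mol, both in electronic energy in the gas phase. Set against B3LYP-D3(BJ)/def2-SVP, ωB97X-D/def2-SVP//B3LYP-D3(BJ)/def2-SVP raises the barrier, counted from the separated molecules, by 4.6 kcal/mol, both in electronic energy in the gas phase.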